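`CC(C)(C)[C@@:9]1(C)[CH:7]=[CH:5][CH2:1][S:4]1(=O)=O>>CC(C)(C)/[C:9](C)=[CH:7]/[CH:5]=[CH2:1].O=[S:4]=O`

`COc1ccc([C@:9]2(C)[CH:7]=[CH:5][CH2:1][S:4]2(=O)=O)cc1>>COc1ccc(/[C:9](C)=[CH:7]/[CH:5]=[CH2:1])cc1.O=[S:4]=O`

Taken from left to right as drawn, the one reaction is a cheletropic loss of sulfur dioxide from a 3-sulfolene to a diene and so is the other.

The single change between the two structures is the group on C9: tert-butyl in the tert-butyl member, 4-methoxyphenyl in the 4-methoxyphenyl member. Each left-hand side is one molecule, a five-membered ring with one sulfur atom that bears two oxygens. Its ring atoms run from S4 through C1, C5, C7 and C9 back to S4; C1 is a methylene carbon, and C9 carries a methyl group in addition to the changed group. Each right-hand side is two molecules: sulfur dioxide, which holds S4 and its two oxygens, and an open-chain diene with the carbon chain C9, C7, C5, C1. In both members C9-S4 and C1-S4 break, and S4 keeps no bond to carbon. C9-C7 and C5-C1 each rise to a double bond, and C7-C5 drops to a single bond. The changed group sits directly on C9 on both sides of each reaction: on the left-hand side on a carbon bonded to S4, on the right-hand side on a terminal carbon of the diene. The tert-butyl group is attached through its quaternary carbon. The 4-methoxyphenyl group is attached through a benzene ring carbon, and its methoxy oxygen stands further off, at the para position of that ring.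

Neither kind of energy has structures of its own: structures and harmonic frequencies are those of B3LYP-D3(BJ)/def2-SVP; neither the level nor the medium changes: each number is a reaction energy at B3LYP-D3(BJ)/def2-SVP in the gas phase; a difference of 1.0 kcal/mol or less is too close to call; above that, the lower reaction energy is the more negative or less positive one; either member's reaction energy is a difference between the separate, relaxed molecules of the two sides: right-hand side less left-hand side; zero-point correction means adding, for each molecule, the energy that its harmonic vibrations keep at absolute zero.

Taken in electronic energy, the reaction energy is 9.7 kcal/mol in the tert-butyl member's case and 6.6 kcal/mol in the 4-methoxyphenyl member's: a difference of 3.1 kcal/mol, and the 4-methoxyphenyl member lies lower.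

In the zero-point-corrected energy the tert-butyl member shows a reaction energy of 5.9 kcal/mol, the 4-methoxyphenyl member one of 3.2 kcal/mol, so that the 4-methoxyphenyl member lies 2.7 kcal/mol lower.

The 4-methoxyphenyl member's reaction energy less the tert-butyl member's equals the energy of an exchange on paper, in which the 4-methoxyphenyl member's reaction runs forwards and the tert-butyl member's backwards.

Between electronic energy and the zero-point-corrected energy the shifts in reaction energy are -3.8 kcal/mol for the tert-butyl member, -3.4 kcal/mol for the 4-methoxyphenyl member; the difference reads -3.1 kcal/mol in electronic energy and -2.7 kcal/mol in the zero-point-corrected energy and so changes by 0.4 kcal/mol.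

From 285 reactions of this class 365 pairs were formed and counted: the median shift of a reaction energy is 3.4 kcal/mol in size, the median change of a difference 0.1 kcal/mol; eight in ten differences change by 0.3 kcal/mol or less; ranking is possible in electronic energy for 269 pairs: in the zero-point-corrected energy the ranking comes out the same in 264, opposite in none, too close to call in 5; this pair was itself counted.

On a further pair from this class, no correction is applied: the difference in electronic energy is taken over in the zero-point-corrected energy, and eight times out of ten that misses by 0.3 kcal/mol or less; the lower member stays the lower in 264 of 269 pairs that can be ranked; for a single reaction energy the median shift is 3.4 kcal/mol, two times the difference's 0.1 kcal/mol or more; the 0.3 kcal/mol reflects how the differences scatter, not how accurate the harmonic treatment is.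

This pair: a change of 0.4 kcal/mol in the difference, outside the 0.3 kcal/mol that covers eight pairs in ten; the ranking is the same both times: the 4-methoxyphenyl member lies lower in electronic energy and in the zero-point-corrected energy.

How often such an estimate holds was counted on some computed cases of the class; for further cases it may hold less often.

On the same geometries the more reliable ωB97M-V/def2-TZVP gives electronic reaction energies of +15.9 kcal/mol for the tert-butyl member and +14.8 kcal/mol for the 4-methoxyphenyl member. With zero-point energy, by the same corrections as above, they become +12.1 kcal/mol for the tert-butyl member and +11.4 kcal/mol for the 4-methoxyphenyl member, so there the two reaction energies are too close to rank.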